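In `[H]/[N:1]=[CH:5]\[C:7](C)(C)[C:3](C)=O` the imine nitrogen N1 bears one hydrogen and is doubly bonded to C5, which carries a hydrogen of its own. C5 is joined to the quaternary carbon C7, and C7 holds two methyl groups and the acetyl carbon C3. C3 in turn carries a methyl group and the carbonyl oxygen.

What has to change to reach `C[C:3](=O)[NH:1][CH:5]=[C:7](C)C`? The acetyl group leaves carbon and ends up on nitrogen. N1-C3 forms and C3-C7 breaks. N1-C5 drops to a single bond, and C7-C5 rises to a double bond. The product has an amide nitrogen next to an alkene carbon, with both methyl groups still on C7.

What shape does the saddle point take? N1, C5, C7 and C3 are the reacting atoms, and at the transition state they form a ring of four atoms. The saddle point and the minima on both sides of it were optimised at B3LYP-D3(BJ)/def2-SVP in the gas phase; the other levels are single points on those structures.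

How high is the climb, and how does the number differ from level to level? A convention is needed before any energy: energies are given in electronic energy at B3LYP-D3(BJ)/def2-SVP in the gas phase, unless something else is named, and a barrier is counted from the minimum at the reactant end of the path.

What does leaving out the dispersion term do? In the calculation, going from B3LYP-D3(BJ)/def2-SVP to B3LYP/def2-SVP//B3LYP-D3(BJ)/def2-SVP, in electronic energy in the gas phase, moves the barrier, counted from the minimum at the reactant end of the path, by 0.0 kcal/mol, which counts as about the same.

What does the third level do? Here going from B3LYP-D3(BJ)/def2-SVP to M06-2X/def2-TZVP//B3LYP-D3(BJ)/def2-SVP, in electronic energy in the gas phase, raises the barrier, counted from the minimum at the reactant end of the path, by 2.5 kcal/mol.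

Now the barriers themselves, in the same order of levels. For this acetyl shift, keeping the structures of the saddle point and of the minima on both sides as B3LYP-D3(BJ)/def2-SVP gave them, the barrier in electronic energy above the minimum at the reactant end of the path in the gas phase is 59.3 kcal/mol at B3LYP-D3(BJ)/def2-SVP, 59.3 kcal/mol at B3LYP/def2-SVP and 61.9 kcal/mol at M06-2X/def2-TZVP.

What does the step give back once the amide is made? At the geometry's own level the computed result is a reaction energy of -18.5 kcal/mol in electronic energy between the minima at the two ends of the path at B3LYP-D3(BJ)/def2-SVP in the gas phase. The next level yields a reaction energy of -21.7 kcal/mol in electronic energy between the minima at the two ends of the path at B3LYP/def2-SVP//B3LYP-D3(BJ)/def2-SVP in the gas phase. The third level has a reaction energy of -15.6 kcal/mol in electronic energy between the minima at the two ends of the path at M06-2X/def2-TZVP//B3LYP-D3(BJ)/def2-SVP in the gas phase.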